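What sits on the reacting atoms, before anything is computed? The step as drawn is `C[c:3]1[cH:9][cH:8]c(=O)o[cH:6]1.C[C:4]#[C:2]Br>>C[C:3]1=[CH:9][C@@H:8]2C(=O)O[C@H:6]1[C:4](C)=[C:2]2Br`. In the ring, C8 stands next to the carbonyl carbon, C6 stands next to the ring oxygen, and C3 carries a methyl group. On the alkyne, C4 carries a methyl group and C2 carries the bromine. The new bonds are C8-C2 and C6-C4. C8-C9 and C3-C6 each drop to a single bond, and C9-C3 rises to a double bond. C2-C4, triple in the alkyne, is drawn double in the product.

As drawn, from left to right, this step is a Diels-Alder reaction of a 2-pyrone with an alkyne.

What would one have guessed from the structures alone? The forecaster reasoned that the stiff, linear alkyne would have to bend its substituents at the transition state. It judged the electronic match of the two partners weak. The forecaster expected both to weigh on the barrier. Trading two pi bonds for two new sigma bonds should release energy. The forecaster argued that the ring would give up its delocalization and that the product would carry a bridged framework. It expected these penalties to eat into that release.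

Before any number, one must know what is counted: energies are given in electronic energy at ωB97M-V/def2-TZVP//B3LYP-D3(BJ)/def2-SVP in the gas phase, unless something else is named, and a barrier is counted from the separated molecules. The saddle point stands at a barrier of 24.5 kcal/mol in electronic energy above the separated molecules at ωB97M-V/def2-TZVP//B3LYP-D3(BJ)/def2-SVP in the gas phase. For that climb, the blind forecast of 27.0 kcal/mol for the barrier in electronic energy above the separated molecules at ωB97M-V/def2-TZVP//B3LYP-D3(BJ)/def2-SVP in the gas phase came out 2.5 kcal/mol too high.

What changes once the molecules vibrate? Zero-point energy is the vibrational energy that a molecule keeps even at absolute zero. With that term included, the calculation has a barrier of 25.1 kcal/mol in electronic energy with zero-point energy above the separated molecules at ωB97M-V/def2-TZVP//B3LYP-D3(BJ)/def2-SVP in the gas phase. The next term brings a barrier of 24.8 kcal/mol in enthalpy above the separated molecules at ωB97M-V/def2-TZVP//B3LYP-D3(BJ)/def2-SVP in the gas phase.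

Free energy comes next, and it needs choices. One choice yields a barrier of 36.7 kcal/mol in free energy (harmonic, 1 atm) above the separated molecules at ωB97M-V/def2-TZVP//B3LYP-D3(BJ)/def2-SVP in the gas phase. Another treatment of the low modes brings a barrier of 37.5 kcal/mol in free energy (low modes after Grimme, 1 atm) above the separated molecules at ωB97M-V/def2-TZVP//B3LYP-D3(BJ)/def2-SVP in the gas phase. The standard state is a further choice, and the first treatment then gives a barrier of 34.8 kcal/mol in free energy (harmonic, 1 M) above the separated molecules at ωB97M-V/def2-TZVP//B3LYP-D3(BJ)/def2-SVP in the gas phase. The second gives a barrier of 35.6 kcal/mol in free energy (low modes after Grimme, 1 M) above the separated molecules at ωB97M-V/def2-TZVP//B3LYP-D3(BJ)/def2-SVP in the gas phase.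

Does the number also depend on the method, with the structures left alone? With the saddle point and the minima on both sides kept as optimised at B3LYP-D3(BJ)/def2-SVP, the barrier in electronic energy above the separated molecules in the gas phase comes to 20.1 kcal/mol at B3LYP-D3(BJ)/def2-SVP, 19.0 kcal/mol at B3LYP-D3(BJ)/6-31G(d), 25.6 kcal/mol at M06-2X/def2-TZVP, 27.4 kcal/mol at ωB97X-D/def2-TZVP and 24.5 kcal/mol at ωB97M-V/def2-TZVP. How far does each stand from the level that built the geometries? Start with one change: in electronic energy in the gas phase, the change from B3LYP-D3(BJ)/def2-SVP to B3LYP-D3(BJ)/6-31G(d)//B3LYP-D3(BJ)/def2-SVP lowers the barrier, counted from the separated molecules, by 1.1 kcal/mol. Then, in electronic energy in the gas phase, the change from B3LYP-D3(BJ)/def2-SVP to M06-2X/def2-TZVP//B3LYP-D3(BJ)/def2-SVP raises the barrier, counted from the separated molecules, by 5.5 kcal/mol. And in electronic energy in the gas phase, the change from B3LYP-D3(BJ)/def2-SVP to ωB97X-D/def2-TZVP//B3LYP-D3(BJ)/def2-SVP raises the barrier, counted from the separated molecules, by 7.3 kcal/mol.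

Where does the step lead? The step shows a reaction energy of -34.7 kcal/mol in electronic energy between the minima at the two ends of the path at B3LYP-D3(BJ)/def2-SVP in the gas phase. It has a reaction energy of -39.3 kcal/mol in electronic energy between the minima at the two ends of the path at ωB97M-V/def2-TZVP//B3LYP-D3(BJ)/def2-SVP in the gas phase. It reaches a reaction energy of -45.9 kcal/mol in electronic energy between the separate, relaxed molecules of the two sides at ωB97M-V/def2-TZVP//B3LYP-D3(BJ)/def2-SVP in the gas phase. The blind forecast of -19.0 kcal/mol for the reaction energy in electronic energy between the separate, relaxed molecules of the two sides at ωB97M-V/def2-TZVP//B3LYP-D3(BJ)/def2-SVP in the gas phase came out 26.9 kcal/mol too high.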